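How high is the barrier of `Clc1ccccc1[C:8]#[N+:9][O-:4].CC/[CH:5]=[CH:6]/C=O>>CC[C@H:5]1[O:4][N:9]=[C:8](c2ccccc2Cl)[C@@H:6]1C=O`, and how far does that number differ from one setting to the next?

The ring in which the bonds change holds five atoms at the saddle point: C8, N9 and O4 from one molecule, C5 and C6 from the other. At the transition state the formyl group is s-trans to the reacting C5-C6 double bond. To see where these atoms come from, take the two molecules in turn.

`Clc1ccccc1[C:8]#[N+:9][O-:4]` is a nitrile oxide. C8 is triple-bonded to N9, N9 bears a formal positive charge, and O4, bonded to N9, bears a formal negative charge. C8 also carries a phenyl ring with a chlorine on the carbon next to the point of attachment.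

`CC/[CH:5]=[CH:6]/C=O` is an unsaturated aldehyde. C5 and C6 share a double bond drawn trans, C5 carries an ethyl group and C6 carries the formyl group.

The chain C8, N9, O4 has two ends, and the double bond has two ends. In the drawn product C8 is joined to C6 and O4 is joined to C5, so C8-C6 forms and O4-C5 forms, two new bonds in the same step.

Now look at the bonds already there. C6-C5 drops to a single bond. C8-N9 stands as a triple bond in `[O-][N+]#Cc1ccccc1Cl` and as a double bond in `CC[C@H]1ON=C(c2ccccc2Cl)[C@@H]1C=O`, and the drawing of the product carries neither formal charge.

The product `CC[C@H:5]1[O:4][N:9]=[C:8](c2ccccc2Cl)[C@@H:6]1C=O` has a five-membered ring running O4, N9, C8, C6, C5 and back to O4. The ethyl group stays on C5, the formyl group stays on C6, and the chlorinated phenyl ring stays on C8. C5 and C6 are stereocentres as drawn.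

Energies are electronic, at B3LYP-D3(BJ)/def2-SVP; the barrier is counted from the complex of the two partners; each number in a solvent rests on single points at the gas-phase geometries and is set against the gas phase; 0.5 kcal/mol or less counts as about the same. The calculation finds a barrier of 16.0 kcal/mol in the gas phase. In the conductor-like model acetonitrile raises the barrier by 0.3 kcal/mol and toluene raises it by 0.2 kcal/mol: both count as about the same as in the gas phase. In SMD acetonitrile raises the barrier by 0.1 kcal/mol and toluene raises it by 0.5 kcal/mol: both count as about the same as in the gas phase. No bond of the ethyl group on C5 or of the formyl group on C6 stands among those that change. The conductor-like model and SMD lie within 0.5 kcal/mol of each other in the barrier, for each solvent. Charges are IAO charges. The labelled atoms are O4 and N9 of the nitrile oxide, C8 with its phenyl ring, and the alkene carbons C5 and C6; at them C8-C6 and O4-C5 form, C6-C5 drops to a single bond, and C8-N9 is drawn triple in the reactant and double in the product. The labelled atoms bear 0.12 e less charge, whatever its sign, at the transition state than at the reactant end of the path. In every 100 steps computed alike whose labelled atoms bear over 0.10 e less charge, signs aside, at the transition state, acetonitrile in the conductor-like model lowers the barrier in 31, raises it in 33 and leaves it about the same in 36: this step belongs to the 36 with about the same barrier; in SMD acetonitrile leaves this step's barrier about the same.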